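Student: What does this unsaturated aldehyde do when it closes a ring, and how far does its barrier depend on the kind of calculation?

Tutor: Start from the drawing, `C/[CH:7]=[C:5](/C)[CH:1]=[O:9]>>C[CH:7]1[O:9][CH:1]=[C:5]1C`: C7 carries a methyl group and one hydrogen, C5 next to it carries a methyl group, and C1 is the aldehyde carbon, with its hydrogen and its oxygen O9. A carbon-oxygen bond forms, a carbon-carbon single bond becomes a double bond, a carbon-carbon double bond becomes a single bond and a carbon-oxygen double bond becomes a single bond: this step and the other members of its class, steps that start from one molecule, taken from a public data set and computed anew, share this pattern of bonds. The class takes in which changing bonds share an atom and leaves out all else in a structure; in size the members go up to 9 non-hydrogen atoms.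

Now follow the reacting atoms along the open chain of the reactant. O9 is doubly bonded to C1, C1 is singly bonded to C5, and C5 is doubly bonded to C7, so two double bonds stand on either side of one single bond. The two ends of this chain, C7 and O9, share no bond in the reactant. In the step, C7-O9 forms and joins those ends. C5-C7 drops to a single bond, C5-C1 rises to a double bond, and C1-O9 drops to a single bond. The product holds a new ring of four atoms, three carbons and one oxygen. In it, C7 bears O9, C5, its methyl group and its hydrogen, while O9 now stands between two carbons as a ring ether oxygen.

The geometries come from B3LYP-D3(BJ)/def2-SVP; the barriers, electronic energies in the gas phase, count from the minimum at the reactant end of the path. From B3LYP-D3(BJ)/def2-SVP to ωB97M-V/def2-TZVP this step's barrier goes from 54.8 kcal/mol to 53.9 kcal/mol: by -0.9 kcal/mol. Of its class 123 steps are computed alike: for them that move has a median of -2.1 kcal/mol, and eight of ten lie between -4.3 kcal/mol and -0.6 kcal/mol: this step lies inside that span. A median move of -2.1 kcal/mol is less than the scatter around it: the allowance counts for more than the median; take the barrier at B3LYP-D3(BJ)/def2-SVP of a next step computed alike and add the median of its class; the barrier at ωB97M-V/def2-TZVP should lie within 2.2 kcal/mol of that: eight of ten or more of the counted steps lay inside. This step's own barriers, 54.8 kcal/mol at B3LYP-D3(BJ)/def2-SVP and 53.9 kcal/mol at ωB97M-V/def2-TZVP, differ by 0.9 kcal/mol; the class's median added gives a sum of 52.7 kcal/mol, 1.2 kcal/mol away: within the allowance; here the barrier at B3LYP-D3(BJ)/def2-SVP taken as it is lies nearer than the sum. This step is one of the 123 steps counted.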